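Reading `CC[CH:9]=[C:8]=O.BrC=[C:5]=[O:2]>>CC[C@H:9]1[C:8](=O)[O:2]/[C:5]1=C/Br` from the left, C9 carries an ethyl group and one hydrogen, and its neighbour C8 holds an unlabelled oxygen. The right-hand partner has O2 on C5, and the carbon next to C5 holds the bromine and one hydrogen. Both partners are ketenes: each has a central carbon with two double bonds, one to carbon and one to oxygen. C8 and C5 are those central carbons. The ethyl group stands directly on a reacting atom, while the bromine stands one atom away from C5. Neither partner bears a formal charge, and neither does the product as drawn.

The product as drawn holds a four-membered ring of three carbons and one oxygen. Going round that ring, C9 is joined to C5, C5 to O2, O2 to C8 and C8 back to C9. Two of these four links are new: C9-C5 forms and C8-O2 forms. The other two are present on the left as double bonds: C9-C8 drops to a single bond, and C5-O2 drops to a single bond. So the ethyl-bearing partner reacts through its carbon-carbon double bond and the bromine-bearing partner through its carbon-oxygen double bond. Each partner's second double bond stays. The unlabelled oxygen remains double-bonded to C8, and the ring is a lactone with O2 as its ring oxygen. C5 remains double-bonded to the bromine-bearing carbon, which now stands outside the ring. C9 keeps its ethyl group and its hydrogen and is a stereocentre as drawn. Both partners end up whole in one molecule: no atom leaves and no hydrogen moves.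

Energies are electronic, at B3LYP-D3(BJ)/def2-SVP; the barrier is counted from the complex of the two partners; each number in a solvent rests on single points at the gas-phase geometries and is set against the gas phase; 0.5 kcal/mol or less counts as about the same. For this step the calculation finds a barrier of 19.1 kcal/mol in the gas phase. The conductor-like model lowers the barrier by 6.2 kcal/mol in acetonitrile and lowers it by 3.3 kcal/mol in toluene. SMD lowers the barrier by 6.4 kcal/mol in acetonitrile and lowers it by 2.8 kcal/mol in toluene. Which of the two continuum models is used, the conductor-like one or SMD, moves the barrier by no more than 0.5 kcal/mol for either solvent. By charge is meant the IAO charge. The labelled atoms are C9, the ethyl-bearing carbon, C8, the carbon next to it that holds the unlabelled oxygen, C5, the central carbon of the bromine-bearing partner, and O2, its oxygen; at them C9-C5 and C8-O2 form, and C9-C8 and C5-O2 drop to single bonds. At the transition state the labelled atoms bear about as much charge, signs aside, as at the reactant end of the path. Of every 100 steps computed alike whose labelled atoms bear about as much charge, signs aside, at the transition state, acetonitrile in the conductor-like model lowers the barrier in 51, leaves it about the same in 33 and raises it in 16: this step is one of the 51 with the lower barrier; in SMD acetonitrile lowers this step's barrier.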